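Faced with `[cH:2]1c2c(noc2c[c:3]([cH:1]1)OCCC1CCN(c2nnc(cc2)Cl)CC1)OCC.[CH3:6]>>N1(c2ccc(nn2)Cl)CCC(CC1)CCO[C:3]1=Cc2c(c(no2)OCC)[CH:2][C@H:1]1[CH3:6]`, the forecaster thought that the barrier would come from the partial loss of aromatic character in the six-membered ring. In kind, the step is an attack of a small carbon radical on a carbon of a six-membered aromatic ring.

What has to be known before any argument can begin? Which atoms are involved. C6 is the methyl carbon, and C1 is a ring carbon bearing hydrogen, with C2 and C3 as its ring neighbours. C3 carries the oxygen of the long side chain. In the product C1 is a tetrahedral centre bearing the methyl group. C1-C6 is the one new bond, and the drawn structures show none broken.

What, then, might decide how hard the addition is? The forecaster judged the methyl radical to be nearly neutral. It expected the alkoxy group on C3 to give the spin no direct help, since the radical should spread onto the positions ortho and para to C1, but that expectation was mistaken: C3 is itself ortho to C1, so its oxygen is conjugated with the radical. The forecaster reasoned that the six-membered ring of the fused system would be less strongly aromatic than benzene. It expected the spin at C2 to extend into the double bond shared with the five-membered ring, and that should bring the barrier slightly under the one for plain benzene. The distant side chain should play no direct part. The forecaster reasoned that an exothermic addition should have an early transition state. It inferred a value for the barrier and a value for C1-C6 at that transition state.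

What has to be known now is the height of the climb and the length of the new bond. Terms first: counting starts at the separated molecules, in gas-phase electronic energy. OrbMol v2 (a neural network potential) gave both energies and geometries.

How high is the climb? The calculation arrives at a barrier that comes to 8.9 kcal/mol. The blind guess of 7.5 kcal/mol for the barrier ended up 1.4 kcal/mol too low. And the energy of the whole step? Next comes a reaction energy of -13.5 kcal/mol between the isolated, relaxed molecules of both sides. One initial conformer stands behind the barrier.

How much do the two ring bonds at C1 stretch across the three structures? The reactant has C1-C2 measuring 1.38 Å at the path's reactant end and C3-C1 at 1.41 Å at the start of the path. The saddle point has C1-C2 at 1.41 Å at the transition state and C3-C1 at 1.44 Å in the transition state. The product has C1-C2 of length 1.50 Å at the product end of the path and C3-C1 at 1.51 Å at the product end.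

What remains is the new bond itself. The product carries C1-C6 of length 1.55 Å at the path's end. The saddle point shows a C1-C6 length of 2.15 Å at the saddle point. The guess of 2.30 Å for C1-C6 proved 0.15 Å too long. The potential approximates ωB97M-V with def2-TZVPD. To match DFT on like steps, the energy of the separated reactants was raised by four tenths of a kcal/mol.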